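`CC[C@@]1(C)C[C@@H:9]2[CH:5]=[N:6][C@@:4]1(C)[N:7]=[N:1]2`

Two bonds have to break: C4-N7 and N1-C9. No bond forms between atoms that were apart. Everything else is a change of order: C4-N6 rises to a double bond, C9-C5 rises to a double bond, C5-N6 drops to a single bond, and N7-N1 rises to a triple bond.

Reading the drawing of `CC[C@@]1(C)C[C@@H:9]2[CH:5]=[N:6][C@@:4]1(C)[N:7]=[N:1]2`: C4 and C9 are bridgeheads, joined by three two-atom bridges. One is N7 and N1, one is N6 and C5, and the third is the methylene and the carbon carrying the ethyl and methyl groups. Take away the nitrogen bridge and a six-membered ring remains, `CC[C@@]1(C)CC=CN=C1C`, with `N#N` as the second product. The whole step, with labels, is `CC[C@@]1(C)C[C@@H:9]2[CH:5]=[N:6][C@@:4]1(C)[N:7]=[N:1]2>>CC[C@@]1(C)C[CH:9]=[CH:5][N:6]=[C:4]1C.[N:1]#[N:7]`.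

The saddle point and the minima on both sides were optimised at B3LYP-D3(BJ)/def2-SVP, gas phase. Every other level below is a single point on those structures. What is open: how high is the barrier to losing the nitrogen bridge, what does the reaction energy come to, and how far do these numbers differ from level to level?

Energies are given in electronic energy at B3LYP-D3(BJ)/def2-SVP in the gas phase, unless something else is named, and a barrier is counted from the reactant at its lowest located minimum. For the loss of the bridge, the calculation gives a barrier in electronic energy above the reactant at its lowest located minimum at B3LYP-D3(BJ)/def2-SVP in the gas phase that comes to 6.9 kcal/mol. The whole step comes with a reaction energy of -31.9 kcal/mol in electronic energy between the separate, relaxed molecules of the two sides at B3LYP-D3(BJ)/def2-SVP in the gas phase.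

Now the single points, starting with the two levels that share a basis set. The first of this pair yields a barrier in electronic energy above the reactant at its lowest located minimum at B3LYP/6-31G(d)//B3LYP-D3(BJ)/def2-SVP in the gas phase that comes to 6.5 kcal/mol. Its figure for the whole step is a reaction energy of -35.7 kcal/mol in electronic energy between the separate, relaxed molecules of the two sides at B3LYP/6-31G(d)//B3LYP-D3(BJ)/def2-SVP in the gas phase. Set against B3LYP-D3(BJ)/def2-SVP, B3LYP/6-31G(d)//B3LYP-D3(BJ)/def2-SVP moves the barrier, counted from the reactant at its lowest located minimum, by 0.5 kcal/mol, which counts as about the same, both in electronic energy in the gas phase.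

Keep the basis set and change the functional. That second level has a barrier in electronic energy above the reactant at its lowest located minimum at M06-2X/6-31G(d)//B3LYP-D3(BJ)/def2-SVP in the gas phase that comes to 9.6 kcal/mol, and for the step it has a reaction energy of -30.8 kcal/mol in electronic energy between the separate, relaxed molecules of the two sides at M06-2X/6-31G(d)//B3LYP-D3(BJ)/def2-SVP in the gas phase. Set against B3LYP-D3(BJ)/def2-SVP, M06-2X/6-31G(d)//B3LYP-D3(BJ)/def2-SVP raises the barrier, counted from the reactant at its lowest located minimum, by 2.6 kcal/mol, both in electronic energy in the gas phase.

Next come two levels that share a functional and differ in basis set. The first of them, on the basis set of the geometry, brings a barrier in electronic energy above the reactant at its lowest located minimum at ωB97X-D/def2-SVP//B3LYP-D3(BJ)/def2-SVP in the gas phase that comes to 11.6 kcal/mol. The step there carries a reaction energy of -30.3 kcal/mol in electronic energy between the separate, relaxed molecules of the two sides at ωB97X-D/def2-SVP//B3LYP-D3(BJ)/def2-SVP in the gas phase. Set against B3LYP-D3(BJ)/def2-SVP, ωB97X-D/def2-SVP//B3LYP-D3(BJ)/def2-SVP raises the barrier, counted from the reactant at its lowest located minimum, by 4.7 kcal/mol, both in electronic energy in the gas phase.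

Swap the basis set. Now the saddle point stands at a barrier in electronic energy above the reactant at its lowest located minimum at ωB97X-D/6-311+G(d,p)//B3LYP-D3(BJ)/def2-SVP in the gas phase that comes to 10.6 kcal/mol. The two sides of the step are separated by a reaction energy of -34.0 kcal/mol in electronic energy between the separate, relaxed molecules of the two sides at ωB97X-D/6-311+G(d,p)//B3LYP-D3(BJ)/def2-SVP in the gas phase. Set against B3LYP-D3(BJ)/def2-SVP, ωB97X-D/6-311+G(d,p)//B3LYP-D3(BJ)/def2-SVP raises the barrier, counted from the reactant at its lowest located minimum, by 3.6 kcal/mol, both in electronic energy in the gas phase.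

The last level has a functional and a basis set of its own. Here the saddle point comes out with a barrier in electronic energy above the reactant at its lowest located minimum at ωB97M-V/def2-TZVP//B3LYP-D3(BJ)/def2-SVP in the gas phase that comes to 10.1 kcal/mol. For the step, the entry is a reaction energy of -35.0 kcal/mol in electronic energy between the separate, relaxed molecules of the two sides at ωB97M-V/def2-TZVP//B3LYP-D3(BJ)/def2-SVP in the gas phase. Set against B3LYP-D3(BJ)/def2-SVP, ωB97M-V/def2-TZVP//B3LYP-D3(BJ)/def2-SVP raises the barrier, counted from the reactant at its lowest located minimum, by 3.2 kcal/mol, both in electronic energy in the gas phase.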